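`C[C@H:8]1[CH:3]=[C:9](c2cccc(Cl)c2)[CH2:7][C:6](=O)[O:4]1`

Two bonds have to break in this reaction, C7-C6 and C8-O4, and no new connection between atoms is made anywhere. The remaining changes are changes of bond order among atoms that stay joined: C7-C9 rises to a double bond, C3-C8 rises to a double bond, O4-C6 rises to a double bond, and C9-C3 drops to a single bond.

The starting material is `C[C@H]1C=C(c2cccc(Cl)c2)CC(=O)O1`; with its reacting atoms labelled, it is `C[C@H:8]1[CH:3]=[C:9](c2cccc(Cl)c2)[CH2:7][C:6](=O)[O:4]1`. It has a six-membered ring of five carbons and one oxygen, running C8, C3, C9, C7, C6, O4 and back to C8. It is a cyclic ester: C6 is the carbonyl carbon, bonded to the ring oxygen O4 and carrying a second oxygen outside the ring. C8, on the other side of O4, carries a methyl group and one hydrogen, and it is the one stereocentre of the molecule. The ring double bond lies between C3 and C9. C3 carries one hydrogen, and C9 carries the aryl group, a phenyl ring with chlorine in the meta position. C7 is a methylene group between C9 and C6.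

The whole reaction is `C[C@H:8]1[CH:3]=[C:9](c2cccc(Cl)c2)[CH2:7][C:6](=O)[O:4]1>>C/[CH:8]=[CH:3]/[C:9](c1cccc(Cl)c1)=[CH2:7].O=[C:6]=[O:4]`. The ring comes apart into two molecules. C6 leaves with O4 and the carbonyl oxygen as carbon dioxide, `O=C=O`. The other four ring carbons stay in one chain, C8, C3, C9, C7, as the diene `C=C(/C=C/C)c1cccc(Cl)c1`, labelled `C/[CH:8]=[CH:3]/[C:9](c1cccc(Cl)c1)=[CH2:7]`. The methyl group stays on C8, which keeps its hydrogen and is a stereocentre no longer. C3 keeps its hydrogen. The aryl group stays on C9, an inner carbon of the diene, and C7 is now its terminal methylene. In the product, the methyl group and C9 are drawn trans across the new alkene.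

For this reaction's class there is a card, counted over 53 reactions that we computed ourselves; as drawn, each is a retro-hetero-Diels-Alder loss of carbon dioxide from a 3,6-dihydro-2-pyranone to a diene, and each has a path that joins its two ends; all of them are computed here along the path that forms the new stereogenic double bond in the (E) form, and start from a 3,6-dihydro-2-pyranone with groups at position 6 and on the double bond. The level is ωB97M-V/def2-TZVP//B3LYP-D3(BJ)/def2-SVP in the gas phase, the energies are electronic, and a barrier counts from the minimum at the reactant end of the path. The card's barriers have a median of 40.6 kcal/mol; eight of ten lie between 36.3 kcal/mol and 50.2 kcal/mol. With each member left out in turn, the median of the others misses its barrier by 4.9 kcal/mol on the mean and comes within two kcal/mol for 21% of them. Left out in its turn, this reaction is given 40.7 kcal/mol. The barrier from the calculation itself is 37.9 kcal/mol. That lies inside the span of the card's middle eight tenths. The estimate came out 2.8 kcal/mol too high, a miss smaller than the card's mean error of 4.9 kcal/mol. At the saddle point, C7-C6: between 1.69 Å and 1.81 Å in eight of ten of the card's reactions, 1.74 Å by the card's estimate, 1.69 Å in the calculation; C8-O4: between 2.20 Å and 2.26 Å in eight of ten of the card's reactions, 2.23 Å by the card's estimate, 2.25 Å in the calculation. Judged by how far the bond changes have come, the transition state is central.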